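Two molecules on the page, one product: `C[C:2]1=[N+:9]([O-:6])CCC1.CO/[CH:1]=[CH:5]/C>>CO[C@H:1]1[O:6][N:9]2CCC[C@:2]2(C)[C@@H:5]1C`. The forecaster's first thought was that both new bonds should form in a single transition state. As drawn, from left to right, this step is a 1,3-dipolar cycloaddition of a nitrone to an alkene. Partner A is `C[C:2]1=[N+:9]([O-:6])CCC1`, which bears C2, O6 and N9, and partner B is `C/[CH:5]=[CH:1]/OC`, which bears C1 and C5.

Take the drawing atom by atom. C2 carries a methyl group and sits in a five-membered ring with N9, and N9 carries O6. C1 carries the methoxy group, and C5 carries a methyl group. Two bonds form, C2-C5 and O6-C1, and a new five-membered ring closes through O6, C1, C5, C2 and N9. C2-N9 and C5-C1 each drop to a single bond.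

The forecaster pictured C2 as the electrophilic end of the dipole and O6 as its nucleophilic end. The forecaster reasoned that C1 should be the electron-poor end of the alkene and C5 the electron-rich one. It expected the strongest orbital interaction between C5 and C2. It reasoned that this would pull C2-C5 further along. It also reasoned that the methyl groups on C2 and C5 would keep that bond somewhat longer than in unsubstituted partners. The forecaster expected the methoxy group on C1 to stabilise the charge building there, so that O6-C1 would trail only modestly. From this the forecaster expected C2-C5 to be a little shorter than O6-C1. The forecaster judged that the quaternary centre at C2 should raise the barrier somewhat above the most favourable cases. The forecaster concluded that the transition state would be central.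

Now the calculation, starting with the two new bonds. The optimised structure has a C2-C5 distance of 2.15 Å at the transition state. The forecast of 2.22 Å for C2-C5 proved 0.07 Å too long, which counts as a hit. Across the ring, the calculation places an O6-C1 distance of 2.10 Å. The forecast of 2.35 Å for O6-C1 proved 0.25 Å too long. In the finished ring these two contacts stand at a C2-C5 distance of 1.57 Å at the product end of the path and an O6-C1 distance of 1.40 Å.

Charges are IAO charges and bond orders are Wiberg bond orders in the IAO basis, at B3LYP-D3(BJ)/def2-SVP. The new bonds appear as C2-C5 with a bond order of 0.42 at the transition state and O6-C1 with a bond order of 0.34. The bonds already present in the partners appear as C2-N9 with a bond order of 1.27, C5-C1 with a bond order of 1.40 and N9-O6 with a bond order of 1.17. Counted from one end of the path to the other, C2-C5 has made 44% of its change in bond order, and O6-C1 has made 35% of its change in bond order. The two forming bonds have made 39% of their change in bond order on average. The structure has a synchronicity of 0.88 at the transition state. Along the path the bonds change in one stage. As for the character of the transition state, the blind forecast that the transition state would be central does not hold: this is an early transition state.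

Next, the charge on the partners. Partner B has given up 0.06 e of charge at the transition state, and partner A has taken up 0.06 e of charge at the transition state. O6 shows a charge of -0.55 e on O6 at the reactant end of the path and a charge of -0.48 e on O6 at the transition state. C1 shows a charge of 0.06 e on C1 at the reactant end of the path and a charge of 0.12 e on C1 at the transition state.

Now the energies. The setting, unless another is named: electronic energy, ωB97X-D/def2-TZVP//B3LYP-D3(BJ)/def2-SVP, the gas phase, with a barrier measured from the complex of the two partners. For the orbitals of the two partners, the gap from the HOMO of partner B to the LUMO of partner A at B3LYP-D3(BJ)/def2-SVP, 5.6 eV, is smaller than the gap from the HOMO of partner A to the LUMO of partner B at B3LYP-D3(BJ)/def2-SVP, 6.4 eV. Getting each partner into shape has its price: the electronic distortion energy of partner A at B3LYP-D3(BJ)/def2-SVP in the gas phase, 21.0 kcal/mol, is larger than that of partner B, 13.9 kcal/mol. Set against this stands an electronic interaction energy of -25.0 kcal/mol between the two distorted partners at the transition state at B3LYP-D3(BJ)/def2-SVP in the gas phase. The 21.0 kcal/mol of electronic energy to distort partner A, the 13.9 kcal/mol of electronic energy to distort partner B and the electronic interaction energy of -25.0 kcal/mol between them add up to the barrier of 9.9 kcal/mol in electronic energy above the separated molecules at B3LYP-D3(BJ)/def2-SVP in the gas phase. For the whole step the calculation gives a reaction energy of -20.2 kcal/mol at ωB97X-D/def2-TZVP//B3LYP-D3(BJ)/def2-SVP in the gas phase, in electronic energy, between the minima at the two ends of the path. The transition state comes with a 24.5 kcal/mol barrier at ωB97X-D/def2-TZVP//B3LYP-D3(BJ)/def2-SVP in the gas phase, in electronic energy, above the complex of the two partners. The blind forecast of 17.0 kcal/mol for the barrier in electronic energy above the complex of the two partners at ωB97X-D/def2-TZVP//B3LYP-D3(BJ)/def2-SVP in the gas phase proved 7.5 kcal/mol too low.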